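Two new bonds to make in `CC(=O)O/[CH:1]=[CH:6]/[CH:3]=[CH2:7].Clc1ccccc1[CH:9]=[O:4]>>CC(=O)O[C@@H:1]1[CH:6]=[CH:3][CH2:7][C@H:9](c2ccccc2Cl)[O:4]1`: C7-C9 and C1-O4. C7-C3 and C6-C1 each drop to a single bond, C9-O4 drops to a single bond too, and C3-C6 rises to a double bond. As drawn, from left to right, this step is a hetero-Diels-Alder reaction of a diene with a heterodienophile. The ester group stays on C1 and the chlorophenyl ring stays on C9, while C1, C6, C3, C7, C9 and O4 make up the six-membered ring of the product. At the transition state the reacting atoms form a ring of six atoms, and the shape is endo.

What do I need pinned down? How high is this saddle point, and which number do I write down once the kind of energy and the zero of the count can each be chosen?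

Convention from here on: unless something else is named, barriers are counted from the separated molecules and given in electronic energy, in the gas phase, at ωB97M-V/def2-TZVP//B3LYP-D3(BJ)/def2-SVP. The calculation gives a 17.9 kcal/mol barrier above the separated molecules, in electronic energy at ωB97M-V/def2-TZVP//B3LYP-D3(BJ)/def2-SVP in the gas phase. Next on my list is zero-point energy, where the step shows a 19.8 kcal/mol barrier above the separated molecules, in electronic energy with zero-point energy at ωB97M-V/def2-TZVP//B3LYP-D3(BJ)/def2-SVP in the gas phase. Enthalpy brings an 18.8 kcal/mol barrier above the separated molecules, in enthalpy at ωB97M-V/def2-TZVP//B3LYP-D3(BJ)/def2-SVP in the gas phase. Free energy is the next stop, with a 33.8 kcal/mol barrier above the separated molecules, in free energy (harmonic, 1 atm) at ωB97M-V/def2-TZVP//B3LYP-D3(BJ)/def2-SVP in the gas phase.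

The treatment of low modes after Grimme gives each vibration an entropy between that of a harmonic oscillator and that of a free rotor, closer to the rotor the softer the vibration, while zero-point energy and enthalpy stay harmonic. With that treatment the computed step has a 34.9 kcal/mol barrier above the separated molecules, in free energy (low modes after Grimme, 1 atm) at ωB97M-V/def2-TZVP//B3LYP-D3(BJ)/def2-SVP in the gas phase.

The last variable of this kind is the standard state. Switching to the molar standard state, the harmonic count is a 31.9 kcal/mol barrier above the separated molecules, in free energy (harmonic, 1 M) at ωB97M-V/def2-TZVP//B3LYP-D3(BJ)/def2-SVP in the gas phase. The same switch on the Grimme treatment leaves a 33.0 kcal/mol barrier above the separated molecules, in free energy (low modes after Grimme, 1 M) at ωB97M-V/def2-TZVP//B3LYP-D3(BJ)/def2-SVP in the gas phase.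

Now the other question: from where is the barrier counted? Everything so far starts from the separated molecules. The two partners also form a complex, the minimum at the reactant end of the path, and that gives a second zero. On this second zero the saddle point has a 20.7 kcal/mol barrier above the complex of the two partners, in electronic energy at ωB97M-V/def2-TZVP//B3LYP-D3(BJ)/def2-SVP in the gas phase. The enthalpy counterpart is a 20.3 kcal/mol barrier above the complex of the two partners, in enthalpy at ωB97M-V/def2-TZVP//B3LYP-D3(BJ)/def2-SVP in the gas phase. In free energy the same saddle point has a 25.3 kcal/mol barrier above the complex of the two partners, in free energy (harmonic, 1 M) at ωB97M-V/def2-TZVP//B3LYP-D3(BJ)/def2-SVP in the gas phase.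

How far apart do the two zeros lie? Counted from the complex of the two partners the barrier in electronic energy at B3LYP-D3(BJ)/def2-SVP in the gas phase is 4.9 kcal/mol higher than counted from the separated molecules. The depth of the complex is no sharp number here: in a double-zeta basis close partners borrow each other's basis functions, and that lowers both the complex and the transition state by a few kcal/mol against the separated molecules.

Where does the step lead? The step has a reaction energy that comes to -24.2 kcal/mol between the minima at the two ends of the path, in electronic energy at ωB97M-V/def2-TZVP//B3LYP-D3(BJ)/def2-SVP in the gas phase. The path also shows a reaction energy that comes to -20.0 kcal/mol between the minima at the two ends of the path, in electronic energy at B3LYP-D3(BJ)/def2-SVP in the gas phase.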